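The reactant `C[c:6]1[n:1][c:3](N)[c:5](N)[n:4]1N` is a five-membered imidazole ring that carries a methyl group, two neighbouring amino groups on carbon and a third amino group on a ring nitrogen. The product `C[C:6]1=[N:1][C:3]1(N)/[C:5](N)=[N:4]/N` holds a three-membered ring of two carbons and one nitrogen, joined to an open chain of carbon, nitrogen and nitrogen. As drawn, C3-C6 forms and N4-C6 breaks.

The IAO charges on the labelled atoms, at B3LYP-D3(BJ)/def2-SVP, in e, each at the reactant end of the path, at the transition state and at the product end: C3 0.07, 0.08, 0.16; C5 0.14, 0.18, 0.20; N4 -0.04, -0.31, -0.30; C6 0.15, 0.21, 0.18; N1 -0.35, -0.30, -0.28. N4 is the ring nitrogen that bears the amino group, placed between the methyl-bearing carbon and an amino-bearing carbon, and in the calculation the largest shift toward negative charge among the labelled atoms on the way to the transition state is N4's: 0.27 e. Most of the shift in charge on the labelled atoms is done by the transition state.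

Once more in the order reactant end of the path, transition state, product end, the bonds that change have these Wiberg orders (IAO basis, at B3LYP-D3(BJ)/def2-SVP): C3-C6 0.05, 0.36, 0.95; N4-C6 1.14, 0.31, 0.02; C5-C3 1.45, 1.28, 0.97; C3-N1 1.22, 0.88, 0.89; N4-C5 1.15, 1.38, 1.69. N4-C6 joins the aminated ring nitrogen to the carbon with the methyl group, while C3-C6 runs across the ring from that carbon to the amino-bearing carbon next to the unsubstituted nitrogen; among the bonds that form or break the one furthest along at the transition state is N4-C6, which breaks, at 74% of its change in bond order; the one least far along is C3-C6, which forms, at 35%. The transition state has a single imaginary frequency of 510i cm-1; of the stretching of the two forming and breaking bonds in that mode C3-C6 makes up the largest share, 88%. At N4 two of the changing bonds end, one to each ring carbon beside it. Reactant end of the path, transition state, product end: in that order, the sum of the Wiberg orders of the changing bonds that end at one atom: N4 (N4-C6 and N4-C5): 2.29, 1.69, 1.71, the transition state's neither the lowest nor the highest of the three by as much as 0.10. For the passage from the five-membered ring to the three-membered ring with its chain, opened at N4-C6, the computed path has a barrier in electronic energy above the minimum at the reactant end of the path at ωB97M-V/def2-TZVP//B3LYP-D3(BJ)/def2-SVP in the gas phase that comes to 86.7 kcal/mol.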